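For `C[C:2]1=[C:6](C2CCC2)[CH2:8][CH:10]=[CH:5][CH2:1]1>>C[c:2]1[c:6](C2CCC2)[cH:8][cH:10][cH:5][cH:1]1.[H][H]`, which makes H8-H1 and breaks H8-C8 and C1-H1, what barrier does the calculation give? As drawn, from left to right, this step is a loss of dihydrogen from a cyclohexa-1,4-diene to an arene. The reactant `C[C:2]1=[C:6](C2CCC2)[CH2:8][CH:10]=[CH:5][CH2:1]1` is a carbon ring of six atoms, running C2, C6, C8, C10, C5, C1. C2 bears a methyl group and C6 a cyclobutyl group, and C6-C2 is drawn as a ring double bond. C5-C10 is the other ring double bond, with one hydrogen on each of its carbons. The reacting carbons are the two ring methylene groups: C8 stands between C6 and C10 and carries H8 with a second hydrogen, and C1 stands between C5 and C2 and carries H1 with a second hydrogen. H8 and H1 sit on different carbons, and H8-H1 links them in the free dihydrogen molecule `[H][H]`. The product `C[c:2]1[cH:1][cH:5][cH:10][cH:8][c:6]1C1CCC1` has a new arene ring: C8-C6, C8-C10, C2-C1 and C1-C5, drawn single in the reactant, are arene bonds in it, as are C6-C2 and C5-C10, drawn double in the reactant, and C8 and C1 each bear one hydrogen. Barriers from the reactant at its lowest located minimum, in electronic energy, in the gas phase, on geometries optimised at B3LYP-D3(BJ)/def2-SVP. This step's barrier reads 47.1 kcal/mol at B3LYP/def2-SVP and 44.9 kcal/mol at B3LYP-D3(BJ)/def2-SVP, a move by -2.2 kcal/mol. Its class, 100 steps computed alike, has a median of -2.3 kcal/mol for that change, with eight of ten from -2.5 kcal/mol to -1.9 kcal/mol: this step lies inside that span. Take the barrier at B3LYP/def2-SVP of a next step computed alike and add the median of its class; the barrier at B3LYP-D3(BJ)/def2-SVP should lie within 0.4 kcal/mol of that: the sum lay that near in eight of ten or more of the steps counted. Taken as it is, this step's barrier at B3LYP/def2-SVP misses the one at B3LYP-D3(BJ)/def2-SVP by 2.2 kcal/mol; once the median is added the distance is 0.1 kcal/mol (the sum: 44.8 kcal/mol): within the allowance. This step is not among the 100 steps counted.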